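Across `Fc1ccccc1[C:3](=[O:2])[CH2:6][B:8]1OCCCO1>>Fc1ccccc1[C:3]([O:2][B:8]1OCCCO1)=[CH2:6]`, B8-O2 forms and B8-C6 breaks. As drawn, from left to right, this step is a 1,3-shift of boron from carbon to oxygen in an alpha-boryl ketone. The reactant `[O:2]=[C:3]([CH2:6][B:8]1OCCCO1)c1ccccc1F` is a ketone in which C3 carries the doubly bonded O2, a benzene ring and the methylene carbon C6. The ring bears a fluorine on the carbon ortho to the attachment point of C3. The reacting atoms make up the open chain O2, C3, C6, B8, with C3 and C6 adjacent and the boron at one end. B8 is a member of a six-membered ring built from the boron, two oxygen atoms and three methylene carbons, the two ring oxygens standing on either side of B8. In the reactant, the three neighbours of B8 are C6 and these two ring oxygens. The product `[CH2:6]=[C:3]([O:2][B:8]1OCCCO1)c1ccccc1F` is a boron enolate. Here, C6-C3 rises to a double bond and C3-O2 drops to a single bond. C6 is now a terminal methylene, bonded to C3 and to two hydrogens. O2 now bridges C3 and B8, whereas it was a terminal atom in the reactant. The three neighbours of B8 in the product are all oxygen atoms: O2 and the two ring oxygens. Both molecules are neutral as drawn and carry no formal charge on any atom.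

Each reaction energy is taken between the reactant and the product, each at its lowest located minimum; one set of geometries, optimised at B3LYP-D3(BJ)/def2-SVP, serves both levels; the comparison is of electronic energies in the gas phase. For this step the calculation gives a reaction energy of -11.4 kcal/mol at M06-2X/def2-TZVP and of -7.7 kcal/mol at ωB97M-V/def2-TZVP; that is a shift of +3.7 kcal/mol. In this class, with 88 steps counted, the median shift is +3.2 kcal/mol and eight of ten fall between +2.5 kcal/mol and +3.7 kcal/mol; this step is among those counted and lies at the upper end of that span. For a further step in this class, add 3.2 kcal/mol to the value at M06-2X/def2-TZVP, and the result estimates that step's reaction energy at ωB97M-V/def2-TZVP; 0.7 kcal/mol is the margin, as far as that span reaches from the median; the margin is on the shift between the two levels alone, not on how accurate either level is. Worked on this step, -11.4 kcal/mol plus 3.2 kcal/mol makes -8.2 kcal/mol; the value computed at ωB97M-V/def2-TZVP is -7.7 kcal/mol, 0.5 kcal/mol away, inside the margin; taken over unchanged, the value at M06-2X/def2-TZVP would lie 3.7 kcal/mol from the one at ωB97M-V/def2-TZVP.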